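Here is the step on the board: `Cc1c(/[C:5]([O:4][CH2:6][CH:7]=[CH2:1])=[CH:2]\Cc2ccccc2)oc2cc(-c3ccccc3)cc(O)c12>>Cc1c([C:5](=[O:4])[C@H:2](Cc2ccccc2)[CH2:1][CH:7]=[CH2:6])oc2cc(-c3ccccc3)cc(O)c12`. Take the left-hand structure and read off what sits on the reacting atoms. C5 carries O4 and a benzofuran ring, and that ring bears a methyl, a phenyl and a hydroxyl group. C5 is double-bonded to C2. What does C2 carry? One hydrogen and a benzyl group. O4 bears the allyl chain: C6 is a methylene, C7 carries one hydrogen, and C1 is the terminal methylene of the double bond C1-C7. So C1, C7, C6, O4, C5 and C2 make up one open chain, with a double bond at either terminus. What happens here is a Claisen rearrangement of an allyl enol ether.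

Now look at the right-hand structure. Which bonds have to change? C1-C2 forms, and C6-O4 breaks. The drawing also demands this: C5-C2 falls to a single bond, O4-C5 rises to a double bond, C7-C6 rises to a double bond, and C1-C7 drops to a single bond. In the product, C5 is a ketone carbon, C2 carries the benzyl group and is bonded to C1, and C6 is the terminal methylene.

So you have some questions to put. How long are C1-C2 and C6-O4 at the saddle? How high is the barrier, and where does the step finish?

You need reference lengths for the two bonds. For these you have C6-O4 at 1.43 Å at the path's reactant end, and C1-C2 measuring 1.53 Å at the product end. Now to the saddle point. The forming and the breaking bond come out at 2.21 Å for C1-C2 and 1.90 Å for C6-O4 in the transition state.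

What about the bond orders? Bond orders are Wiberg's, taken from GFN2-xTB. The same two bonds show a C1-C2 bond order of 0.34 at the saddle and a C6-O4 bond order of 0.44. Around C5 you read a C5-C2 bond order of 1.43 and an O4-C5 bond order of 1.37. Around C7 you read a C7-C6 bond order of 1.39 and a C1-C7 bond order of 1.53.

That leaves the energy. Behind structures and energies stands a neural network potential named OrbMol v2. Gas-phase electronic energy is meant, counted from the starting minimum, if nothing else is said. How high is the climb? The calculation arrives at a barrier of 29.7 kcal/mol. And where does the step finish? It closes with a reaction energy that comes to -23.5 kcal/mol from one end of the path to the other. The path started from a single starting conformer. The potential approximates ωB97M-V/def2-TZVPD. A shift fitted to DFT on like steps lowered the energy of the saddle point by three tenths of a kcal/mol.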